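In `O=[N+]([O-])c1cccc([S@@:2]([CH2:4][CH:8]=[CH2:3])=[O:1])c1>>O=[N+]([O-])c1cccc([S:2][O:1][CH2:3][CH:8]=[CH2:4])c1`, three groups sit on the sulfur S2: the oxygen O1, drawn with a double bond to sulfur, a benzene ring, and an allyl chain. The benzene ring carries a nitro group meta to the sulfur. The chain starts at the methylene carbon C4, which is bonded to S2, and runs through C8, which bears one hydrogen, to the terminal methylene carbon C3, with the double bond drawn between C8 and C3. The drawing gives S2 a defined configuration in the sulfoxide. As drawn, from left to right, this step is a [2,3]-sigmatropic rearrangement of an allylic sulfoxide or selenoxide (the Mislow-Evans type). Five atoms take part in the change: the sulfur, the oxygen and all three carbons of the chain. C4-S2 breaks and C3-O1 forms, one bond lost and one new bond made. Along the chain, C8-C4 rises to a double bond and C3-C8 drops to a single bond. S2-O1 drops to a single bond as well. At the saddle point, the reacting atoms S2, O1, C3, C8 and C4 form a ring of five atoms. The hydrogens stay where they are, two on C4, one on C8 and two on C3, and the benzene ring and its nitro group are drawn the same on both sides. What is new in the product is the allyl group on oxygen: O1 bears C3 and links it to S2, S2 bears the benzene ring and O1 with two single bonds and carries no stereo mark, and C4 is the terminal methylene carbon of the new alkene. The geometries come from B3LYP-D3(BJ)/def2-SVP; the barriers, electronic energies in the gas phase, count from the reactant at its lowest located minimum. This step's barrier is 11.5 kcal/mol at B3LYP/def2-SVP and 11.2 kcal/mol at B3LYP-D3(BJ)/def2-SVP: it moves by -0.3 kcal/mol. Over 63 steps of the class, computed alike, that change has a median of -0.8 kcal/mol; its middle eight tenths run from -1.4 kcal/mol to 0.0 kcal/mol: this step lies inside that span. Add the class's median to a barrier at B3LYP/def2-SVP: in eight of ten or more of these steps the sum lay within 0.8 kcal/mol of the barrier at B3LYP-D3(BJ)/def2-SVP; on a next step of the class allow for as much. For this step the sum is 10.7 kcal/mol and the barrier at B3LYP-D3(BJ)/def2-SVP 11.2 kcal/mol: 0.5 kcal/mol apart, within the allowance; without the median added the miss is 0.3 kcal/mol; this step is itself among the 63 steps counted. With the geometries unchanged, a better level, ωB97M-V/def2-TZVP, gives this step a barrier of 23.5 kcal/mol.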